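The first reaction is `[H]/[N:12]=[CH:6]/C.[CH3:9][CH:3]=[CH2:13]>>C[CH:6]([NH2:12])[CH2:13][CH:3]=[CH2:9]`, and the second reaction is `C[C:7](N)=[O:14].O[C:2]#[CH:10]>>C[C@@:7]1(N)[O:14][C:2](O)=[CH:10]1`.

I read these the way I read any scheme someone hands me: look at the product, find what is new in it, and trace each new bond back to the atoms it came from.

The first reaction puts an imine, `[H]/[N:12]=[CH:6]/C`, beside propene, `[CH2:13]=[CH:3][CH3:9]`. The imine has a carbon-nitrogen double bond between C6 and N12. C6 bears a methyl group and a hydrogen, and N12 bears a hydrogen of its own. Propene has three carbons in a row: C13 is the methylene end of its double bond, C3 is the middle carbon, and C9 is the methyl carbon, with H9 as one of its hydrogens.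

Now the changes. C6-C13 forms and ties the imine carbon to the methylene end of propene. H9 moves off carbon and onto nitrogen: C9-H9 breaks and N12-H9 forms. The double bonds change places as well. C13-C3 drops to a single bond, C3-C9 rises to a double bond, and C6-N12 drops to a single bond. Walk round the reacting atoms, C6, N12, H9, C9, C3, C13 and back to C6, and you have a ring of six atoms at the transition state.

The product, `[CH2:9]=[CH:3][CH2:13][CH:6](C)[NH2:12]`, is an open chain. C6 carries the methyl group, the nitrogen and the new carbon chain. N12 is now a primary amine group that holds the former H9. The carbon-carbon double bond sits at the end of the chain, between C3 and C9, where propene had its methyl group. What was missing at the start is the amine group and the new carbon-carbon link.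

All barriers here stand at ωB97M-V/def2-TZVP on geometries from B3LYP-D3(BJ)/def2-SVP in the gas phase; each barrier is counted from the separated molecules. Temperature 298.15 K; zero-point and thermal terms from a frequency calculation at B3LYP-D3(BJ)/def2-SVP. For the first reaction, in kcal/mol: 34.9 in electronic energy, 34.4 with zero-point energy, 33.3 as an enthalpy, 46.6 as a free energy (harmonic, 1 atm), 44.8 as a free energy (low modes after Grimme, 1 M).

The second reaction puts acetamide, `C[C:7](N)=[O:14]`, beside ethynol, `[CH:10]#[C:2]O`, an alkyne with a hydroxyl group on one end. In the amide, C7 is the carbonyl carbon: it bears a methyl group and an amino group, and its double bond runs to the oxygen O14. In the alkyne, C2 bears the hydroxyl group, C10 bears a hydrogen, and a triple bond joins them.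

The changes here are all between heavy atoms. C7-C10 forms and O14-C2 forms. C7-O14 drops to a single bond, and C2-C10 goes from a triple bond to a double bond. The carbonyl group and the alkyne end up joined at both ends. The reacting atoms C7, O14, C2 and C10 make a ring of four atoms at the transition state.

The product, `C[C@:7]1(N)[CH:10]=[C:2](O)[O:14]1`, is a ring of four atoms, one oxygen and three carbons. C2 still bears its hydroxyl group, C10 its hydrogen, and C7 its methyl and amino groups, now with a ring oxygen and a ring carbon on it as well. Every hydrogen ends on the atom where it began. What was missing at the start is the ring, with its hydroxyl group on a double bond.

From electronic energy to free energy, the second reaction's barrier in kcal/mol reads 39.6 (electronic energy), 41.1 (zero-point energy added), 39.9 (enthalpy), 53.4 (free energy, harmonic, 1 atm), 51.2 (free energy, low modes after Grimme, 1 M).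

Moving the standard state from 1 atm to 1 M lowers both free-energy barriers by 1.9 kcal/mol at 298.15 K (RT ln 24.46): in each reaction two molecules become one saddle point. The low modes' treatment after Grimme moves the first reaction's barrier by +0.1 and the second's by -0.3 kcal/mol in the last step, apart from the standard state.

Back to the two drawings. In each, a new carbon-carbon bond appears, and a double bond from carbon to another element ends up single: to nitrogen in the first reaction, to oxygen in the second. Each starts with a methyl group on the carbon that takes the new carbon-carbon bond. The groups around them part ways: an imine and an alkene in the first reaction, an amide and a hydroxyl-bearing alkyne in the second. The first reaction moves a hydrogen from carbon to nitrogen, with a ring of six reacting atoms, and ends in an open chain. The second reaction joins heavy atoms alone, with a ring of four reacting atoms, and ends in a ring.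

Put the two schemes next to each other and one or more of the bonds that form or break in the first reaction end at a hydrogen atom, in the second reaction none does; both start from two molecules and end as one; the two are paired because their electronic barriers lie within 5.0 kcal/mol, their heavy atoms within three, they share no molecule and are not of one class.

In electronic energy the second reaction's barrier is the higher by 4.7 kcal/mol, in free energy (low modes after Grimme, 1 M) by 6.4 kcal/mol: the gap has grown by 1.7 kcal/mol. Zero-point energy gives -2.0, the step to enthalpy +0.1, the step to free energy -0.2 and the last step +0.4 kcal/mol to the first reaction's barrier less the second's; a plus raises the first reaction's barrier against the second's. No other step moves the gap as far as zero-point energy does; among pairs of this kind (a hydrogen at the changing bonds in one reaction alone; both from two molecules to one) chosen as this one is, computed alike, in which one step leads at all, it is that step in 57 of every 100. Adding zero-point energy moves the first reaction's barrier by -0.5 and the second reaction's by +1.5 kcal/mol: the first reaction's step is the lower.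

C9-H9, which breaks, sits on the methyl group of propene, next to the double bond between C3 and C13. Before anything changes the first reaction has eleven bonds to hydrogen as drawn, the second seven. The first reaction has eleven modes above 2,500 cm-1 in the two separate molecules and ten at the saddle point; the second has seven and seven; in both the first count equals the number of bonds to hydrogen atoms; in the first reaction one bond to hydrogen breaks, C9-H9, and one such mode is missing at the saddle point; in the second reaction none breaks and none is missing. The modes above 2,500 cm-1 move the first reaction's barrier by -3.9 and the second's by -0.7 kcal/mol: the first reaction's part is the lower; all other modes together move the first's by +3.4 and the second's by +2.2 kcal/mol. In the first reaction all other modes together give back about what the modes above 2,500 cm-1 take. The zero-point step is the lower where a hydrogen is among the atoms whose bonds form or break, as in 67 of 100 pairs of this kind; here every pair of the kind is counted, whichever step leads, and only the two zero-point steps are compared.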